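Question: how does `[H]/N=C/NN(C)ON` lose dihydrogen to give `CN(N=C=N)ON`, where along the path does the transition state lie, and how high is the barrier?

Start with the drawn reactant, written with labels as `[H]/N=[CH:3]/[NH:9]N(C)ON`. C3 is the carbon of the chain. It carries the hydrogen H3, a double bond to an imine nitrogen that has a hydrogen of its own, and a single bond to N9. N9 carries the hydrogen H9 and is joined on its other side to a nitrogen that bears a methyl group and an oxygen; that oxygen ends in an amino group. The two hydrogens that leave therefore sit on neighbouring atoms. In the step C3-H3 breaks, N9-H9 breaks, and H9-H3 forms. N9-C3 rises to a double bond, so C3 ends with two double bonds and no hydrogen. The reacting atoms H9, N9, C3 and H3 close a ring of four atoms at the transition state.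

What would one expect from these structures alone? The forecaster reasoned that the two hydrogens would have to be brought into bonding contact across a cramped rectangle of four atoms. It reasoned that the electron pair of the bond from carbon to hydrogen would have to pass to the hydrogen coming from nitrogen, and it expected this to be orbitally awkward. The barrier should then lie above those of ordinary bond-forming steps. The forecaster thought that the oxygen-bearing nitrogen neighbour of N9 would push density into the growing pi system and that this would take something off the barrier. The forecaster judged C3-H3 to be the stronger and less polar of the two breaking bonds, so it expected C3-H3 to stretch before N9-H9, a mistaken inference, since the weaker bond usually gives way more easily. The forecaster pictured a transition state that would look like the products, with the hydrogen molecule largely made. The whole change was expected to run in one sweep.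

Now follow the path from the reactant end. Two conventions come before any value: what follows is electronic energy at B3LYP-D3(BJ)/def2-SVP in the gas phase wherever nothing else is named, with each barrier counted from the minimum at the reactant end of the path, and bond orders are Wiberg bond orders in the IAO basis.

Look at the two hydrogens near the start of the stretch, and at how each is still tied to its own heavy atom: at 8% of the stretch of the path in which the bonds change the electronic energy at B3LYP-D3(BJ)/def2-SVP in the gas phase is 46.4 kcal/mol above the minimum at the reactant end of the path, with H9-H3 at 1.47 Å (bond order 0.02), C3-H3 at 1.26 Å (0.81), N9-H9 at 1.11 Å (0.80).

Next, find the top. In the calculation the transition state comes at 42% of the stretch of the path in which the bonds change. The climb to it is a barrier in electronic energy above the minimum at the reactant end of the path at B3LYP-D3(BJ)/def2-SVP in the gas phase that comes to 84.1 kcal/mol. A single-point energy on the same geometry yields a barrier in electronic energy above the minimum at the reactant end of the path at ωB97M-V/def2-TZVP//B3LYP-D3(BJ)/def2-SVP in the gas phase that comes to 90.4 kcal/mol. On the height, the blind forecast of 78.0 kcal/mol for the barrier in electronic energy above the minimum at the reactant end of the path at B3LYP-D3(BJ)/def2-SVP in the gas phase was 6.1 kcal/mol too low.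

As for where the top sits among the bond changes, the blind forecast that the transition state would be late does not hold: judged by how far the bond changes have come, the transition state is central.

Beyond the top, look again at the contact between the hydrogens and at what is left of their bonds to C3 and N9: at 52% of the stretch of the path in which the bonds change the electronic energy at B3LYP-D3(BJ)/def2-SVP in the gas phase is 81.8 kcal/mol above the minimum at the reactant end of the path, with H9-H3 at 0.89 Å (bond order 0.56), C3-H3 at 1.59 Å (0.25), N9-H9 at 1.55 Å (0.20).

Do the two breaking bonds go in a sequence? For each of them the calculation has a midpoint: C3-H3 reaches half of its change at 38% of the stretch of the path in which the bonds change, and N9-H9 reaches half of its change at 35% of that stretch. The blind forecast that C3-H3 would change before N9-H9 along the path stays open: the calculation does not settle it.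

That leaves the number of stages. The forecast that the path would run in one stage holds: the path has a single stage.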